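`C[C:7](C)=[CH:8][CH2:1][O:4][S@@:2](C)=O`

Five atoms make up the ring in which the bonds change at the transition state: C7, C8, C1, O4 and S2, in the step `C[C:7](C)=[CH:8][CH2:1][O:4][S@@:2](C)=O>>C[C:7](C)([CH:8]=[CH2:1])[S@:2](C)(=O)=[O:4]`. As drawn, from left to right, this step is a [2,3] rearrangement of an allyl sulfinate to an allyl sulfone. On the left, O4 links the methylene carbon C1 to S2, which also carries a methyl group and a doubly bonded oxygen. C1 is attached to C8, and C8 is joined by a double bond to C7, which bears two methyl groups. On the right, S2 is attached directly to C7, and the chain ends in a terminal methylene at C1. One bond forms, C7-S2, and one breaks, C1-O4. In the same step C7-C8 drops to a single bond, C8-C1 rises to a double bond and O4-S2 rises to a double bond. How long are the forming and breaking bonds at the saddle point, and does one of them move ahead of the other?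

The saddle point shows lengths of 2.57 Å for C7-S2 and 2.10 Å for C1-O4 at the transition state. The breaking bond starts from C1-O4 measuring 1.44 Å at the reactant end of the path, and the forming bond arrives at C7-S2 measuring 1.88 Å at the product end of the path. To follow each bond along the path, note that the charges are IAO charges and the bond orders are of Wiberg's kind, in the IAO basis. The transition state has a bond order of 0.18 for C7-S2 at the transition state and a bond order of 0.33 for C1-O4. The chain of C7, C8 and C1 has a bond order of 1.48 for C8-C1 and a bond order of 1.41 for C7-C8. C7-S2 has covered 26% of the way to its product bond order, whereas C1-O4 has covered 64% of the way to its product bond order. Along the path C7-S2 lags behind C1-O4, and along the path the bonds change in one stage. Where between reactant and product does the saddle point lie? The two forming and breaking bonds have made 45% of their change in bond order on average at the transition state, and this is a central transition state. Does O4 take up charge on leaving C1? The calculation sets a charge of -0.58 e on O4 at the reactant end of the path beside a charge of -0.77 e on O4 at the transition state.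

Energies are given in free energy (low modes after Grimme, 1 M) at B3LYP-D3(BJ)/def2-SVP in the gas phase and a barrier is counted from the minimum at the reactant end of the path, unless something else is named. How high is the climb to this saddle point? With the saddle point and the minima on both sides kept as optimised at B3LYP-D3(BJ)/def2-SVP, the barrier in free energy (low modes after Grimme, 1 M) above the minimum at the reactant end of the path in the gas phase comes to 31.5 kcal/mol at B3LYP-D3(BJ)/def2-SVP, 34.5 kcal/mol at M06-2X/def2-TZVP, 28.2 kcal/mol at PBE0-D3(BJ)/def2-TZVP and 38.1 kcal/mol at ωB97X-D/def2-SVP. Where does the step end? The path closes with a 5.5 kcal/mol reaction energy between the minima at the two ends of the path, in free energy (low modes after Grimme, 1 M) at B3LYP-D3(BJ)/def2-SVP in the gas phase. Oxidised sulfur needs a larger basis than def2-SVP. This step's reaction energy is better taken from ωB97M-V/def2-TZVP, which on the same geometries gives -8.0 kcal/mol in free energy. In free energy the step is therefore downhill, not uphill.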